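Groups at the reacting atoms first, read straight off the drawing: `O=[N+]([O-])c1ccc([C:2]2=[CH:9][C@@H:8]3O[C@H:6]2[CH:4]=[CH:7]3)cc1>>O=[N+]([O-])c1ccc([C:2]#[CH:9])cc1.o1[cH:8][cH:7][cH:4][cH:6]1`. C2 carries a phenyl ring with a nitro group para to the point of attachment, and it is double-bonded to C9, which carries one hydrogen. C6 and C8 are the bridgeheads: each has one hydrogen and a bond to the bridging oxygen. C4 and C7 carry one hydrogen each and are joined by a further double bond. As drawn, from left to right, this step is a retro-Diels-Alder loss of an alkyne from a 7-oxanorbornadiene to a furan.

Now the molecules, for my own reference. The reactant `O=[N+]([O-])c1ccc(C2=C[C@H]3C=C[C@@H]2O3)cc1` is a bicycle: a six-membered all-carbon ring with two double bonds, spanned by a single oxygen atom, and that bridge divides it into two five-membered rings that share the oxygen. The product side is two separate molecules. One is `C#Cc1ccc([N+](=O)[O-])cc1`, a nitrobenzene with a terminal alkyne para to the nitro group. The other is furan, `c1ccoc1`, a five-membered ring of four carbons and one oxygen with two double bonds.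

Two bonds break: C8-C9 and C6-C2. Each of them joins a bridgehead to a carbon of the aryl-bearing alkene. No pair of atoms is newly joined: what is new on the product side is bond order alone. C2-C9 rises to a triple bond. C8-C7 rises to a double bond. C4-C6 rises to a double bond. C7-C4 drops to a single bond.

A reaction energy is the difference between the separate, relaxed molecules of the two sides; the comparison is of electronic energies in the gas phase; only the level of the energy changes: the geometries are those of B3LYP-D3(BJ)/def2-SVP. This step's reaction energy is 13.0 kcal/mol at B3LYP-D3(BJ)/def2-SVP and 8.5 kcal/mol at B3LYP-D3(BJ)/def2-TZVP; that is a shift of -4.5 kcal/mol. Over 242 counted steps of this class, the shift has a median of -4.5 kcal/mol, eight of ten from -6.1 kcal/mol to -3.8 kcal/mol; this step, one of those counted, lies inside that span. Given a further step of the class, the reaction energy at B3LYP-D3(BJ)/def2-TZVP is estimated as the one at B3LYP-D3(BJ)/def2-SVP less 4.5 kcal/mol, usually to within 1.6 kcal/mol, as far as that span reaches from the median; that margin is on the change of level alone. On this step 13.0 kcal/mol less 4.5 kcal/mol gives 8.5 kcal/mol, which is the value computed at B3LYP-D3(BJ)/def2-TZVP to the tenth.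

How often such an estimate holds was counted on some computed cases of the class; for further cases it may hold less often.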